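Start with what sits on the reacting atoms, reading everything off the labelled drawing: `C/[CH:1]=[CH:2]/[CH2:7][O:9]/[CH:5]=[CH:3]\CO>>C[C@@H:1]([CH:2]=[CH2:7])[C@@H:3](CO)[CH:5]=[O:9]`. C1 carries a methyl group and one hydrogen and is double-bonded to C2. C2 carries one hydrogen and is joined to the methylene carbon C7, and C7 is bonded to the ether oxygen O9. On the far side of O9 comes C5, with one hydrogen, double-bonded to C3. C3 carries one hydrogen and a hydroxymethyl group. The hydroxyl oxygen stands one carbon away from C3 and lies outside the reacting chain. That chain runs C1, C2, C7, O9, C5, C3, with a carbon-carbon double bond at each end: this is an allyl vinyl ether, set up for a Claisen rearrangement. Note the drawn alkene geometry too: trans at C2-C1, with the methyl group opposite C7, and cis at C3-C5, with the hydroxymethyl group on the same side as O9.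

Now the bookkeeping. O9-C7 breaks and C3-C1 forms, joining the two ends of the chain. C5-O9 rises to a double bond, and C7-C2 rises to a double bond. C3-C5 drops to a single bond, and C2-C1 drops to a single bond. What comes out is `[CH2:7]=[CH:2][C@H:1](C)[C@H:3]([CH:5]=[O:9])CO`. C5 is now an aldehyde carbon, and C7 is the methylene end of a vinyl group on C1. C1 holds the methyl group, the vinyl group, one hydrogen and C3. C3 holds the hydroxymethyl group, the aldehyde group, one hydrogen and C1. Both are drawn as stereocentres. At the saddle point the reacting atoms form a ring of six atoms, in a boat.

Each number in a solvent rests on single points at the gas-phase geometries, in electronic energy at B3LYP-D3(BJ)/def2-SVP, and is set against the gas phase; the barrier is counted from the minimum at the reactant end of the path; up to 0.5 kcal/mol counts as about the same. For this boat saddle point, the calculation finds a barrier of 27.3 kcal/mol in the gas phase. For acetonitrile, the conductor-like model lowers the barrier by 0.8 kcal/mol; SMD lowers it by 0.1 kcal/mol: the second counts as about the same as in the gas phase. For toluene, the conductor-like model lowers the barrier by 0.4 kcal/mol; SMD leaves it unchanged to the tenth of a kcal/mol: both count as about the same as in the gas phase. Acetonitrile and toluene leave the barrier about where the other does, 0.4 kcal/mol apart, both in the conductor-like model. Charges are IAO charges. The labelled atoms as drawn are C1, C2, C3, C5, C7 and O9, the six atoms of the chain, and the bonds that change at them are C3-C1, which forms, O9-C7, which breaks, and C5-O9, C7-C2, C3-C5 and C2-C1, which change order. The labelled atoms bear 0.21 e more charge, whatever its sign, at the transition state than at the reactant end of the path. Of every 100 steps computed alike whose labelled atoms bear over 0.10 e more charge, signs aside, at the transition state, acetonitrile in the conductor-like model lowers the barrier in 73, leaves it about the same in 20 and raises it in 7: this step is one of the 73 with the lower barrier; in SMD acetonitrile leaves this step's barrier about the same.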